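`COC(=O)c1ccc([S@@:8](=[O:9])[S:4][CH3:1])cc1`

How does the sulfur compound below come apart into two molecules, and what does the path from one end to the other look like?

One bond has to be made and two have to be broken: H1-O9 forms, H1-C1 breaks and S4-S8 breaks. The reaction as drawn is `COC(=O)c1ccc([S@@:8](=[O:9])[S:4][CH3:1])cc1>>COC(=O)c1ccc([S:8][OH:9])cc1.[S:4]=[CH2:1]`. On the left, a benzene ring carries the methyl ester group and, opposite to it, the sulfur atom S8. S8 bears O9 through a double bond and S4 through a single bond, and S4 bears the methyl carbon C1, of which H1 is one of the three hydrogens. C1, S4, S8 and O9 make up an unbroken chain, with H1 attached at the C1 end. On the right stand two molecules. One keeps the ring and the ester group, with S8 now linked to O9 by a single bond and the former H1 sitting on O9. The other holds C1 and S4 with the two other hydrogens of the methyl group, and in it C1-S4 rises to a double bond.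

The step drawn here, read from left to right, is a syn elimination of a thiosulfinate over five centres, giving a thiocarbonyl compound and a sulfenic acid.

What the drawing leaves open is the course of these changes along the path, and the height of the barrier. The setting, unless another is named: electronic energy, B3LYP-D3(BJ)/def2-SVP, the gas phase; a barrier is measured from the minimum at the reactant end of the path. Bond orders are Wiberg bond orders in the IAO basis.

Look at H1, C1 and O9, and at S4 and S8: 26% into the stretch of the path in which the bonds change, the electronic energy at B3LYP-D3(BJ)/def2-SVP in the gas phase stands at 5.4 kcal/mol above the minimum at the reactant end of the path; H1-O9 is 1.80 Å long (bond order 0.09), H1-C1 is 1.12 Å long (0.86), S4-S8 is 2.46 Å long (0.62). Where does the transition state lie? The transition state lies at 58% of the stretch of the path in which the bonds change. What are the lengths and bond orders of H1-O9, H1-C1 and S4-S8 there? 58% into the stretch of the path in which the bonds change, the electronic energy at B3LYP-D3(BJ)/def2-SVP in the gas phase stands at 17.9 kcal/mol above the minimum at the reactant end of the path; H1-O9 is 1.20 Å long (bond order 0.48), H1-C1 is 1.41 Å long (0.41), S4-S8 is 2.60 Å long (0.39). How high is the climb to it? The climb comes out as a barrier above the minimum at the reactant end of the path, in electronic energy at B3LYP-D3(BJ)/def2-SVP in the gas phase that comes to 17.9 kcal/mol, and beside it stands a barrier above the minimum at the reactant end of the path, in electronic energy at ωB97M-V/def2-TZVP//B3LYP-D3(BJ)/def2-SVP in the gas phase that comes to 29.6 kcal/mol. Is the transition state early, central or late? At the transition state the three forming and breaking bonds stand, on average, at 58% of their change in bond order; under 40% counts as early and over 60% as late, so it is central; the per cent of the stretch measures something else, the place on the way. Do H1-C1 and H1-O9 change one after the other, or in one movement? Along the path H1-C1 and H1-O9 change together.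

Then look again at H1, C1 and O9, and at S4 and S8: 76% into the stretch of the path in which the bonds change, the electronic energy at B3LYP-D3(BJ)/def2-SVP in the gas phase stands at 14.6 kcal/mol above the minimum at the reactant end of the path; H1-O9 is 1.02 Å long (bond order 0.72), H1-C1 is 1.74 Å long (0.14), S4-S8 is 2.68 Å long (0.23). At 76% of that stretch the path is not yet at its end: the energy there lies 2.4 kcal/mol above the minimum at the product end of the path. The calculation gives a 12.2 kcal/mol reaction energy between the minima at the two ends of the path, in electronic energy at B3LYP-D3(BJ)/def2-SVP in the gas phase. The def2-SVP basis is too small for the bonds of oxidised sulfur. On the same geometries the more reliable ωB97M-V/def2-TZVP gives this step a reaction energy of +22.0 kcal/mol.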